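The problem as set: `[H]/[N:2]=[CH:9]/[C:6](C)=[CH:1]/N.O[CH3:8]>>C/[C:6]([CH:1](N)[CH2:8]O)=[CH:9]/[NH2:2]` joins two reactants, `[H]/[N:2]=[CH:9]/[C:6](C)=[CH:1]/N` and `[CH3:8]O`, into the single product `C/[C:6](=[CH:9]/[NH2:2])[CH:1](N)[CH2:8]O`. How high is the barrier, and how long are C8-C1, N2-H8 and C8-H8 at the transition state? The RGD1 data set gives the saddle point and the energies: electronic energies at B3LYP-D3/TZVP in the gas phase, each side as the set optimised it, each molecule on its own. Ours, on the set's geometries, are the bond orders (Wiberg, IAO basis) and the IAO charges, at B3LYP-D3(BJ)/def2-SVP. The set assigned the saddle point to this reaction with a trained classifier, and it reports no path followed from it at a DFT level.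

The solution begins with the drawn structures. C8 is the carbon of the alcohol, and H8 is one of its hydrogens. C1 bears an amino group, C6 a methyl group, and N2 is the imine nitrogen at the other terminus of the chain C1, C6, C9, N2. Between reactant and product, C8-C1 forms, N2-H8 forms and C8-H8 breaks. C9-N2 drops to a single bond, C9-C6 rises to a double bond, and C6-C1 drops to a single bond. The reacting atoms form a ring of six atoms at the transition state.

What height would one assign from this alone? The forecaster reasoned that the hydroxyl group next to C8 should weaken the bond to H8 somewhat and help the carbon-carbon bond form. It thought that the amino group would leave C1 a poor partner for the incoming carbon. The forecaster judged N2 a good acceptor for the hydrogen, but it expected the cost of a strong aliphatic bond to hydrogen and of two conjugated double bonds to make the barrier high. For the geometry, the forecaster pictured H8 roughly equidistant between C8 and N2, and it expected H8 to sit slightly closer to the nitrogen.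

For this case the calculation gives a 37.9 kcal/mol barrier above the separate reactants. The blind forecast of 42.0 kcal/mol for the barrier came out 4.1 kcal/mol too high. The two sides differ by a -10.9 kcal/mol reaction energy. The back reaction has a reverse barrier above the product that comes to 48.8 kcal/mol.

The optimised saddle point shows 2.57 Å for C8-C1 and 1.13 Å for N2-H8 and 1.66 Å for C8-H8 at the transition state. On the nitrogen side of the transferred hydrogen: the forecast of 1.32 Å for N2-H8 came out 0.19 Å too long. For the bond that breaks, the forecast of 1.38 Å for C8-H8 came out 0.28 Å too short. How far has each bond come in bond order? C8-C1 has made 29% of its change in bond order, N2-H8 has made 71% of its change in bond order, and C8-H8 has made 73% of its change in bond order. At the transition state, N2-H8 is further along than C8-C1, and at the transition state, C8-H8 is further along than C8-C1.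

The answer: a barrier of 37.9 kcal/mol above the separate reactants at B3LYP-D3/TZVP; C8-C1 at 2.57 Å and N2-H8 at 1.13 Å and C8-H8 at 1.66 Å at the transition state.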